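Which groups sit on the reacting atoms? The drawing answers that before any energy is known: `C[CH:5]=[N+:4]=[N-:9].C[C:8]#[C:1]C(F)(F)F>>C[C@H:5]1[N:4]=[N:9][C:1](C(F)(F)F)=[C:8]1C`. The diazo compound `C[CH:5]=[N+:4]=[N-:9]` meets the alkyne `C[C:8]#[C:1]C(F)(F)F`. C5 bears a methyl group and a hydrogen, and C8 bears a methyl group. The bonds C5-C8 and N9-C1 form, and the product `C[C:8]1=[C:1](C(F)(F)F)[N:9]=[N:4][C@@H:5]1C` holds a five-membered ring. C1 carries the trifluoromethyl group, so that group stands directly on an atom that gains a new bond. The second member differs in this group alone: its alkyne is `C[C:8]#[C:1]COC`, with the methoxymethyl group on C1 and a methylene joining the oxygen to C1.

What might this one change do to the barrier? The drawing cannot settle that, and only an expectation can stand here. The forecaster reasoned that a diazo dipole attacks as a nucleophile through its carbon end. It expected the trifluoromethyl group to lower the empty orbital of the alkyne and to concentrate that orbital on C8. The forecaster thought the methylene would insulate the methoxymethyl group from the triple bond, and it judged that alkyne a sluggish partner. The forecaster concluded that the trifluoromethyl member would have the clearly lower barrier.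

Energies are needed now, and energies are given in electronic energy at ωB97M-V/def2-TZVP//B3LYP-D3(BJ)/def2-SVP in the gas phase and a barrier is counted from the separated molecules, unless something else is named. On the two barriers: the blind forecast that the trifluoromethyl member would have the lower barrier holds: the barrier in electronic energy above the separated molecules at ωB97M-V/def2-TZVP//B3LYP-D3(BJ)/def2-SVP in the gas phase for the methoxymethyl member, 15.2 kcal/mol, is higher than that for the trifluoromethyl member, 12.4 kcal/mol. How wide is the gap? In the calculation, the barrier in electronic energy above the separated molecules at ωB97M-V/def2-TZVP//B3LYP-D3(BJ)/def2-SVP in the gas phase of the methoxymethyl member lies 2.8 kcal/mol above that of the trifluoromethyl member. The blind forecast of 4.0 kcal/mol for the gap by which the trifluoromethyl member would lie below the other, both barriers taken in electronic energy above the separated molecules at ωB97M-V/def2-TZVP//B3LYP-D3(BJ)/def2-SVP in the gas phase, came out 1.2 kcal/mol too large, which counts as a hit.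

What happens at the two forming bonds in each transition state? A definition must come before any answer: by bond order is meant the Wiberg bond order in the IAO basis, at B3LYP-D3(BJ)/def2-SVP. With that settled, the two members are about the same in the mean share of their change in bond order that the two forming bonds have made, the share of its change in bond order that C5-C8 has made, the share of its change in bond order that N9-C1 has made and the synchronicity, all at the transition state. Where on the path does each saddle point lie? The transition state is early in both members.

Where does the step end? Both products must be compared before anything is said about the finish: the reaction energy in electronic energy between the separate, relaxed molecules of the two sides at ωB97M-V/def2-TZVP//B3LYP-D3(BJ)/def2-SVP in the gas phase for the methoxymethyl member, -58.9 kcal/mol, is higher than that for the trifluoromethyl member, -60.2 kcal/mol. One check remains, with the method that supplied the geometries. Does the pair of barriers keep its order there? For that pair, the barrier in electronic energy above the separated molecules at B3LYP-D3(BJ)/def2-SVP in the gas phase for the trifluoromethyl member, 9.8 kcal/mol, is lower than that for the methoxymethyl member, 12.1 kcal/mol.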